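Which bonds are made and broken when the two molecules in `C/[N+:6]([CH2-:4])=[CH:3]\[C:7](C)=O.C[C:9]#[C:1]c1ccoc1>>C[N:6]1[CH2:4][C:1](c2ccoc2)=[C:9](C)[C@H:3]1[C:7](C)=O` react, and what does the drawing place at each reacting atom?

As drawn, from left to right, this step is a 1,3-dipolar cycloaddition of an azomethine ylide to an alkyne.

Two bonds have to be made, C3-C9 and C4-C1, and the drawing marks none as broken outright. The ylide is a chain of three atoms: C4, N6 and C3. Nitrogen N6 carries a formal positive charge and a methyl group, and it is double-bonded to C3. C4 is a methylene end with a formal negative charge. C3 bears one hydrogen and an acetyl group, whose carbonyl carbon is C7. The alkyne contributes C1 and C9, drawn with a triple bond between them. C9 bears a methyl group. C1 bears a furan ring, joined through a ring carbon that is not next to the ring oxygen. The product holds a five-membered ring of N6, C4, C1, C9 and C3, and it has no formal charges. N6 there is an amine nitrogen with three single bonds, and C9-C1 is drawn as a double bond. C3 carries four different substituents, namely hydrogen, the acetyl group, N6 and C9, and the product is drawn with one configuration at this carbon.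

A solvent model enters by single points alone, on the geometries optimised in the gas phase; every barrier is taken from the separated molecules; barriers are told in electronic energy, at B3LYP-D3(BJ)/def2-SVP.

This step's barrier stands at 4.3 kcal/mol in the gas phase and at 7.2 kcal/mol in a conductor-like polarizable continuum model of acetonitrile, and the shift is +2.9 kcal/mol.

In the class as counted, 208 steps, the barrier shifts by a median of +2.6 kcal/mol, in eight of ten steps by +1.9 kcal/mol to +3.3 kcal/mol; this step belongs to those counted and lies within that span.

As for a further step of this class, add 2.6 kcal/mol to the value in the gas phase, and the result estimates that step's barrier in the conductor-like model of acetonitrile; that estimate has a margin of 0.7 kcal/mol, the span's greatest distance from the median; the margin is as wide as the shift scatters in the class and says nothing of a model's accuracy.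

On the present step 4.3 kcal/mol plus 2.6 kcal/mol comes out at 6.9 kcal/mol; computed in the conductor-like model of acetonitrile, the barrier is 7.2 kcal/mol, and that leaves 0.3 kcal/mol, inside the margin; with nothing added the gap would be 2.9 kcal/mol.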